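`C[N+:2]([BH-:6](C1CC1)C1CC1)=[CH2:7]>>C[N:2]([B:6](C1CC1)C1CC1)[CH3:7]`

`C[N+:2]([BH-:6](c1ccco1)c1ccco1)=[CH2:7]>>C[N:2]([B:6](c1ccco1)c1ccco1)[CH3:7]`

The two reactions drawn here belong to one class: read from left to right, each is a hydride shift from boron to carbon in the Lewis adduct of a borane and an imine.

In both the cyclopropyl member and the 2-furyl member the reacting core is the same: N2 carries a methyl group, a single bond to B6 and a double bond to the methylene carbon C7, while B6 holds H6 and two other groups. As drawn, N2 bears the positive formal charge and B6 the negative one. In each reaction H6-C7 forms and B6-H6 breaks in the same step, and C7-N2 drops to a single bond. The bond B6-N2 is drawn single on both sides. The one group that is changed sits directly on B6, the atom that gives up H6, and it appears there twice. In the cyclopropyl member each such group is a three-membered carbon ring, joined to B6 through a ring carbon. In the 2-furyl member each is a five-membered furan ring with one oxygen, joined to B6 through the ring carbon next to that oxygen. Each product is a neutral aminoborane: N2 bears two methyl groups, one of them built from C7 and H6, and the three-coordinate B6 keeps its two cyclopropyl or 2-furyl groups.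

Both kinds of energy are asked on one set of geometries, optimised at B3LYP-D3(BJ)/def2-SVP, with the harmonic frequencies from there; at 1.0 kcal/mol or less a gap counts as too close to call; the level and the medium stay the same throughout: B3LYP-D3(BJ)/def2-SVP, in the gas phase; both members' barriers are counted from the reactant at its lowest located minimum; for the free energies every molecule counts as an ideal gas at 1 atm and 298.15 K. In electronic energy the barrier is 28.7 kcal/mol for the cyclopropyl member and 33.0 kcal/mol for the 2-furyl member, a gap of 4.3 kcal/mol with the cyclopropyl member as the lower. The barriers in free energy are 27.8 kcal/mol for the cyclopropyl member and 31.9 kcal/mol for the 2-furyl member; the gap is 4.1 kcal/mol, and the lower barrier is the cyclopropyl member's. The barriers move by -0.9 kcal/mol for the cyclopropyl member and by -1.1 kcal/mol for the 2-furyl member between electronic energy and free energy; taken as the 2-furyl member's barrier less the cyclopropyl member's, the gap is +4.3 kcal/mol in electronic energy and +4.1 kcal/mol in free energy, a move of 0.2 kcal/mol. Across 115 counted pairs of 80 reactions in this class, by size, the median move is 0.7 kcal/mol for a barrier and 0.6 kcal/mol for a gap, and eight gaps of ten move by 1.3 kcal/mol or less; of the 75 pairs whose gap is called in electronic energy, the order is kept in free energy by 66, turned round by none and too close to call for 9; this pair is one of those counted. If a further pair of this class is in question, the gap in free energy is usually found within 1.3 kcal/mol of the gap in electronic energy; the barriers themselves move somewhat further: 0.7 kcal/mol in the median against 0.6 kcal/mol, less than twice as far; these numbers are on the change of the kind of energy alone, not on how true the harmonic treatment is. This pair's gap moves by 0.2 kcal/mol, within the 1.3 kcal/mol that eight of ten keep; the order of the two holds, with the cyclopropyl member the lower in electronic energy as in free energy.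

How often such an estimate holds was counted on some computed cases of the class; for further cases it may hold less often.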